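`C[C:3](=[O:4])/[CH:7]=[CH:5]/Cl.C/[CH:2]=[CH:8]\c1cc(F)cc(F)c1`

Bonds to make: C5-C8 and O4-C2, both new, in `C[C:3](=[O:4])/[CH:7]=[CH:5]/Cl.C/[CH:2]=[CH:8]\c1cc(F)cc(F)c1>>C[C:3]1=[CH:7][C@H:5](Cl)[C@@H:8](c2cc(F)cc(F)c2)[C@@H:2](C)[O:4]1`. Nothing on the drawing comes apart outright; everything else is a reshuffling of bonds that are already there.

Reading the left molecule as a chain: a methyl group sits on C3, C3 carries O4 by a double bond, C3 is joined by a single bond to C7, C7 is double-bonded to C5, and C5 bears the chlorine. So O4 and C5 are the two ends of a four-atom stretch. The right molecule offers a two-atom stretch: C2 double-bonded to C8, with a methyl group on C2 and the difluorophenyl group on C8. C5-C8 closes one end and O4-C2 closes the other. C3-O4 drops to a single bond, C5-C7 drops to a single bond and C8-C2 drops to a single bond. C7-C3 rises to a double bond. The drawn product is a ring running through O4, C3, C7, C5, C8 and C2, with the chlorine still on C5 and the difluorophenyl group still on C8.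

As drawn, from left to right, this step is a hetero-Diels-Alder reaction of a heterodiene with an alkene.

The saddle point and the minima on both sides were optimised at B3LYP-D3(BJ)/def2-SVP in gas phase; every other level here is a single point on those structures. At the saddle point the reacting atoms form a ring of six atoms, and the transition state is exo. Open questions for later me: how high is this one barrier at each level, and how far apart do the levels put it? Here the level is B3LYP-D3(BJ)/def2-SVP in the gas phase, energies are told in electronic energy and a barrier is measured from the separated molecules, save where something else is named.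

Shifts before barriers, beginning with the level that shares its basis set with the geometry's own level. In electronic energy in the gas phase, the change from B3LYP-D3(BJ)/def2-SVP to PBE0-D3(BJ)/def2-SVP//B3LYP-D3(BJ)/def2-SVP lowers the barrier, counted from the separated molecules, by 1.4 kcal/mol. Next, a level with another functional and another basis set: in electronic energy in the gas phase, the change from B3LYP-D3(BJ)/def2-SVP to M06-2X/6-31G(d)//B3LYP-D3(BJ)/def2-SVP raises the barrier, counted from the separated molecules, by 4.1 kcal/mol. And for the third level, in electronic energy in the gas phase, the change from B3LYP-D3(BJ)/def2-SVP to ωB97X-D/6-311+G(d,p)//B3LYP-D3(BJ)/def2-SVP raises the barrier, counted from the separated molecules, by 7.2 kcal/mol.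

Now the barriers themselves, in the same order. The reference point is a barrier that comes to 17.7 kcal/mol above the separated molecules, in electronic energy at B3LYP-D3(BJ)/def2-SVP in the gas phase. Beside it goes a barrier that comes to 16.3 kcal/mol above the separated molecules, in electronic energy at PBE0-D3(BJ)/def2-SVP//B3LYP-D3(BJ)/def2-SVP in the gas phase. Then comes a barrier that comes to 21.8 kcal/mol above the separated molecules, in electronic energy at M06-2X/6-31G(d)//B3LYP-D3(BJ)/def2-SVP in the gas phase. The row closes with a barrier that comes to 24.9 kcal/mol above the separated molecules, in electronic energy at ωB97X-D/6-311+G(d,p)//B3LYP-D3(BJ)/def2-SVP in the gas phase.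

What about the product end of the path, with the ring closed? The geometry's own level has a reaction energy that comes to -33.5 kcal/mol between the separate, relaxed molecules of the two sides, in electronic energy at B3LYP-D3(BJ)/def2-SVP in the gas phase. Beside it goes a reaction energy that comes to -41.6 kcal/mol between the separate, relaxed molecules of the two sides, in electronic energy at PBE0-D3(BJ)/def2-SVP//B3LYP-D3(BJ)/def2-SVP in the gas phase. Then comes a reaction energy that comes to -38.7 kcal/mol between the separate, relaxed molecules of the two sides, in electronic energy at M06-2X/6-31G(d)//B3LYP-D3(BJ)/def2-SVP in the gas phase. The row closes with a reaction energy that comes to -34.1 kcal/mol between the separate, relaxed molecules of the two sides, in electronic energy at ωB97X-D/6-311+G(d,p)//B3LYP-D3(BJ)/def2-SVP in the gas phase.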